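`C[C:3](O[C:7](C)(O)[CH:2](C)[OH:4])=[O:6]`

Six atoms make up the ring in which the bonds change: H4, O4, C2, C7, C3 and O6, in that sequence around the loop, with O6 closing back onto H4. The reaction as drawn runs `C[C:3](O[C:7](C)(O)[CH:2](C)[OH:4])=[O:6]>>C[C:3]1([OH:6])O[C:7]1(C)O.C[CH:2]=[O:4]`.

Start with the reactant, `C[C:3](O[C:7](C)(O)[CH:2](C)[OH:4])=[O:6]`. C7 carries a methyl group, a hydroxyl group and the oxygen of the ester group, and its fourth bond goes to C2. C2 carries a methyl group, one hydrogen and the hydroxyl group made up of O4 and H4. C3 is the carbonyl carbon of the ester group, with a methyl group of its own, and O6 is its carbonyl oxygen. Inside the ring, then, the reactant has H4 on O4, O4 on C2, C2 on C7 and C3 on O6, while C7 and C3 are linked through the ester oxygen alone, and O6 and H4 share no bond.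

Now the other side of the arrow. C7-C3 forms and O6-H4 forms, so two new bonds appear; C7-C2 breaks and O4-H4 breaks. C7 therefore swaps one carbon partner for another: C2 goes, C3 comes. C2-O4 rises to a double bond and C3-O6 drops to a single bond. The products are `C[C:3]1([OH:6])O[C:7]1(C)O`, where C3, C7 and the former ester oxygen form a ring of three atoms and O6 with H4 is a hydroxyl group on C3, and `C[CH:2]=[O:4]`, where C2 and O4 make up the carbonyl group of a separate molecule.

Those are the changes; how they run along the path is open. Where do the two forming bonds and the two breaking bonds stand at a point on the way up? For the energies that come, barriers are counted from the minimum at the reactant end of the path; unless something else is named they are given in electronic energy, in the gas phase, at B3LYP-D3(BJ)/def2-SVP. For the bonds, by bond order is meant the Wiberg bond order in the IAO basis, by charge the IAO charge. Along the path, at 25% of the stretch of the path in which the bonds change the electronic energy at B3LYP-D3(BJ)/def2-SVP in the gas phase is 60.3 kcal/mol above the minimum at the reactant end of the path, with C7-C3 at 1.99 Å (bond order 0.16), O6-H4 at 1.58 Å (0.13), C7-C2 at 2.13 Å (0.61), O4-H4 at 0.99 Å (0.72).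

How high does the path go? The calculation gives a barrier in electronic energy above the minimum at the reactant end of the path at B3LYP-D3(BJ)/def2-SVP in the gas phase that comes to 71.6 kcal/mol. Beside it stands a barrier in electronic energy above the minimum at the reactant end of the path at ωB97M-V/def2-TZVP//B3LYP-D3(BJ)/def2-SVP in the gas phase that comes to 74.9 kcal/mol.

Where on the path does the transition state lie? The transition state comes at 49% of the stretch of the path in which the bonds change, and judged by how far the bond changes have come, the transition state is central.

Do the bonds change together or one after the other? Over the full set of changes, along the path the bonds change in one stage. For the two new bonds, along the path C7-C3 and O6-H4 change together. For the two bonds to H4, along the path O4-H4 and O6-H4 change together. Of the bonds at C7, C7-C3 reaches half of its change at 47% of the stretch of the path in which the bonds change, and C7-C2 reaches half of its change at 37% of that stretch. Of the bonds to H4, O6-H4 reaches half of its change at 52% of that stretch, and O4-H4 reaches half of its change at 52% of that stretch.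

And at the transition state itself, how do the bonds compare? Taking the two new bonds, at the transition state, O6-H4 is less advanced than C7-C3. Measured on the new bond to H4, C7-C2 is further along than O6-H4 at the transition state. On the breaking side, at the transition state, O4-H4 is less advanced than C7-C2. The two bonds to H4 remain: at the transition state, O4-H4 and O6-H4 are about equally far along.

Beyond the transition state, what is left of C7-C2 and O4-H4, and what stands of C7-C3 and O6-H4? Here, at 75% of the stretch of the path in which the bonds change the electronic energy at B3LYP-D3(BJ)/def2-SVP in the gas phase is 54.6 kcal/mol above the minimum at the reactant end of the path, with C7-C3 at 1.58 Å (bond order 0.83), O6-H4 at 0.99 Å (0.71), C7-C2 at 2.53 Å (0.05), O4-H4 at 1.55 Å (0.15). The point at 75% of that stretch is not the path's end: its energy stands 16.3 kcal/mol above the minimum at the product end of the path. The step as a whole has a 38.3 kcal/mol reaction energy in electronic energy between the minima at the two ends of the path at B3LYP-D3(BJ)/def2-SVP in the gas phase.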